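`CCC(C)=[C:5]=[O:9].O=[C:7]=[CH:4]C(F)(F)F`

An ethyl group and a methyl group sit on the carbon next to C5, and a trifluoromethyl group and one hydrogen sit on C4, in the reaction `CCC(C)=[C:5]=[O:9].O=[C:7]=[CH:4]C(F)(F)F>>CC/C(C)=[C:5]1\[O:9][C:7](=O)[C@@H:4]1C(F)(F)F`. As drawn, from left to right, this step is a [2+2] cycloaddition of two ketenes to a 4-alkylidene beta-lactone (the diketene type). The molecule `CCC(C)=[C:5]=[O:9]` is a ketene whose central carbon, C5, carries two double bonds: one to O9 and one to the unlabelled carbon with the ethyl and methyl groups. That unlabelled carbon bears no hydrogen. The molecule `O=[C:7]=[CH:4]C(F)(F)F` is also a ketene. Its central carbon, C7, carries a double bond to an unlabelled oxygen and a double bond to C4, and C4 is the end of this ketene that bears the trifluoromethyl group. Each ketene brings one of its two double bonds into the change: C5-O9 in one molecule and C4-C7 in the other. C4-C5 forms as a new carbon-carbon bond, linking the substituted end of one ketene to the central carbon of the other. C7-O9 forms as a new carbon-oxygen bond, linking the central carbon of that same ketene to the oxygen of its partner. C4-C7 drops to a single bond, and C5-O9 drops to a single bond. The product `CC/C(C)=[C:5]1\[O:9][C:7](=O)[C@@H:4]1C(F)(F)F` is new in its four-membered ring, with O9 as the ring oxygen. In that ring C5 bears the double bond to the carbon with the ethyl and methyl groups, C7 bears the carbonyl oxygen, and C4 bears its hydrogen and the trifluoromethyl group. Both barriers count from the separated molecules, at B3LYP-D3(BJ)/def2-SVP in the gas phase, with geometries and harmonic frequencies of that level; in this class two molecules meet at the saddle point. Zero-point energy is what a molecule's vibrations keep at absolute zero; a barrier takes in its change from starting point to saddle point. A correction of +0.9 kcal/mol leads from 24.1 kcal/mol in electronic energy to 25.0 kcal/mol with zero-point energy. 272 reactions of the class are counted: their median correction is +1.3 kcal/mol, and four of five run from +0.8 kcal/mol to +1.9 kcal/mol. A margin of 0.6 kcal/mol around the electronic barrier plus 1.3 kcal/mol took in at least four in five of these reactions: keep it for a further reaction. For this reaction the sum is 25.4 kcal/mol, the computed barrier 25.0 kcal/mol: a gap of 0.4 kcal/mol, inside the margin.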